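Look at the groups on the reacting atoms in `O=[C:3]=[CH:7]/[CH:5]=[C:2](/c1ccc(Br)cc1)[CH:1]=[CH2:4]>>O=[C:3]1[CH2:4][CH:1]=[C:2](c2ccc(Br)cc2)[CH:5]=[CH:7]1`: C3 is the central carbon of a ketene group, and C4 is the methylene end of a vinyl group. As drawn, from left to right, this step is a six-electron ring closure of a dienylketene to a cyclohexa-2,4-dienone. What is the molecule on the left? It is an open chain of six carbons, with the ketene group at one end and the vinyl group at the other. Where is the aryl group? A para-bromophenyl group stands on C2, and you reach that carbon in two bonds from C4 and in three bonds from C3. Neither reacting atom bears it. What do you find on the right? You find a six-membered carbon ring, with a ketone at C3 and a methylene group at C4. Which bond is new on the product side? C3-C4 forms, and it closes the ring. Which bond is gone? You can search the drawing from end to end: no bond breaks. What happens along the former chain? C3-C7 drops to a single bond, C7-C5 rises to a double bond, C5-C2 drops to a single bond, C2-C1 rises to a double bond, and C1-C4 drops to a single bond. In this class one molecule becomes another; a reaction energy here is the product side's energy less the reactant side's, taken between the minima at the two ends of the path; a single level serves throughout, B3LYP-D3(BJ)/def2-SVP in the gas phase, for geometries and harmonic frequencies too; each species counts as an ideal gas at 1 atm, 298.15 K. A correction of +3.0 kcal/mol leads from this step's reaction energy of -28.2 kcal/mol in electronic energy to -25.2 kcal/mol in free energy. +1.8 kcal/mol is the entropy term by itself: with the count of molecules unchanged, translation carries over and rotation nearly so; zero-point energy and thermal enthalpy make up the other +1.2 kcal/mol of the correction. Over all 550 computed steps in which one molecule becomes another, whatever their class, none larger than 23 non-hydrogen atoms, the corrections centre on a median of +0.7 kcal/mol, with four in five between -1.8 kcal/mol and +3.6 kcal/mol; for any such step of a class not counted here: add 0.7 kcal/mol to its electronic reaction energy; margin 2.9 kcal/mol. Set apart as this class, 67 counted steps show a median correction of +2.8 kcal/mol, with +2.4 kcal/mol to +3.3 kcal/mol for four in five; this step's own correction lies inside that range. Knowing the class sharpens the estimate: add 2.8 kcal/mol to the electronic reaction energy of a further step to reach the one in free energy, margin 0.5 kcal/mol (how far that range reaches from its median); it is the correction's spread that the margin measures: how accurate the reaction energy is at this level is another matter. The coarser rule, worked on this step, gives -27.5 kcal/mol where the calculation has -25.2 kcal/mol: 2.3 kcal/mol apart, inside the coarser rule's margin of 2.9 kcal/mol. By the class's median, -28.2 kcal/mol plus 2.8 kcal/mol, the estimate for this step is -25.4 kcal/mol: a gap of 0.2 kcal/mol to the computed -25.2 kcal/mol, inside the class's margin of 0.5 kcal/mol; here the class's rule comes nearer.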